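`C[N-:5][N+:8]#[C:1]c1ccc(F)cc1.Cl[C:2]#[CH:3]`

The bonds to be made are C1-C2 and N5-C3, in this reaction: `C[N-:5][N+:8]#[C:1]c1ccc(F)cc1.Cl[C:2]#[CH:3]>>C[n:5]1[n:8][c:1](-c2ccc(F)cc2)[c:2](Cl)[cH:3]1`. The step drawn here, read from left to right, is a 1,3-dipolar cycloaddition of a nitrile imine to an alkyne. Two bonds form and none breaks outright. The two triple bonds of the drawing, C1-N8 and C2-C3, stay in place as links between their atoms and end up as bonds of a ring.

The first molecule, `C[N-:5][N+:8]#[C:1]c1ccc(F)cc1`, is the nitrile imine. Its reacting chain runs from N5 through N8 to C1. N5 carries a methyl group and, as drawn, the negative charge. N8 carries the positive charge and no group of its own, and it is triple-bonded to C1. C1 carries a phenyl ring with fluorine on the ring carbon opposite the point of attachment.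

The second molecule, `[CH:3]#[C:2]Cl`, is the alkyne, a unit of two carbons joined by the triple bond C2-C3. C2 carries chlorine and C3 carries hydrogen. The two ends of the chain, C1 and N5, each have to join one carbon of the alkyne. As drawn, C1 joins C2, the carbon with the chlorine, and N5 joins C3, the carbon with the hydrogen.

The product, `C[n:5]1[cH:3][c:2](Cl)[c:1](-c2ccc(F)cc2)[n:8]1`, is a neutral pyrazole, and its five-membered ring is the new feature. In that ring, N5 now bears its methyl group and is bonded to C3, which keeps its hydrogen. C1 and C2 are now neighbours, with the fluorophenyl group on C1 and the chlorine on C2.

Both barriers count from the separated molecules, at B3LYP-D3(BJ)/def2-SVP in the gas phase, with geometries and harmonic frequencies of that level; in this class two molecules meet at the saddle point. Vibrations keep half a quantum each even at absolute zero: the zero-point energy; its change on the way to the saddle point goes into the barrier. A correction of +0.6 kcal/mol leads from 3.5 kcal/mol in electronic energy to 4.1 kcal/mol with zero-point energy. Four in five of 108 counted reactions of the class show a correction from +0.5 kcal/mol to +1.1 kcal/mol, median +0.8 kcal/mol. Adding 0.8 kcal/mol to the electronic barrier of each of these reactions gave the one with zero-point energy to within 0.3 kcal/mol in at least four cases in five: the margin to keep. Here: 4.3 kcal/mol by the sum, 4.1 kcal/mol by the calculation: 0.2 kcal/mol apart, inside the margin.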